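`C[C@H]1CN1[CH2:5][C:9]#[N:3]`

The methylene carbon C5 stands between the ring nitrogen of an aziridine and a cyano group in the reaction as drawn: `C[C@H]1CN1[CH2:5][C:9]#[N:3]>>C[C@H]1CN1[CH2:5][N+:3]#[C-:9]`. What changes in this step is this: a carbon-nitrogen bond forms and a carbon-carbon bond breaks; the class of this step holds steps that start from one molecule, taken from two public data sets and computed anew, that share one pattern of such changes with it. Membership goes by the changing bonds and by which of them share an atom, not by what else the molecule bears; the largest member has 10 non-hydrogen atoms.

What is the starting molecule? It is an aziridine, a three-membered ring of one nitrogen and two carbons. One ring carbon is a stereocentre bearing a methyl group, the other is a methylene, and the ring nitrogen carries the cyanomethyl chain as its substituent.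

What sits at each reacting atom? C5 bears two hydrogens, the ring nitrogen and C9. C9 is the cyano carbon, bonded to C5 and joined to N3 by a triple bond. N3, the cyano nitrogen, ends the chain and bears no formal charge.

Which bonds change? Two do: C5-C9 breaks and C5-N3 forms.

What is new in the product? The new bond C5-N3 gives N3 a formal positive charge. C9, bonded to N3 alone, is a terminal carbon with a formal negative charge. The group on C5 is now an isocyano group.

The two barriers told here count from the minimum at the reactant end of the path; in this class one molecule passes through the saddle point; all at B3LYP-D3(BJ)/def2-SVP in the gas phase, the geometries and harmonic frequencies too. At absolute zero the vibrations still hold energy, the zero-point energy; its change up to the saddle point corrects the electronic barrier. The electronic barrier of this step, 60.7 kcal/mol, becomes 58.8 kcal/mol with zero-point energy: the correction amounts to -1.9 kcal/mol. Among 250 steps of this class the correction runs from -3.1 kcal/mol to -1.7 kcal/mol in four cases of five, with -2.1 kcal/mol as its median; the step told here lies inside that range. For a further step of the class: its electronic barrier less 2.1 kcal/mol, margin 1.0 kcal/mol: enough in at least four of five counted steps. 60.7 kcal/mol less 2.1 kcal/mol leaves 58.6 kcal/mol; computed: 58.8 kcal/mol; the gap, 0.2 kcal/mol, lies inside the margin.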